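Here is today's step, and I want you to start with what sits on the atoms that react: `CC(C)(C)c1cccc(-[c:1]2[n:5][s:7][c:9](=O)[o:2]2)c1>>CC(C)(C)c1cccc([C:1]#[N+:5][S-:7])c1.O=[C:9]=[O:2]`. The reactant on the left holds a five-membered ring. C1 carries a benzene ring, and that benzene ring bears a tert-butyl group in the meta position. C9 carries the carbonyl oxygen. N5 and S7 carry no substituent at all. Walk around the ring and you meet C1, N5, S7, C9 and O2, and then you are back at C1.

As drawn, from left to right, this step is a loss of carbon dioxide from a 1,3,4-oxathiazol-2-one to a nitrile sulfide.

Which bonds must go? Two: C1-O2 breaks and S7-C9 breaks. On the right, C1 keeps its benzene ring and is drawn with a triple bond to N5. N5 has a formal positive charge, and S7 has a formal negative charge. C9 and O2 leave with the carbonyl oxygen as carbon dioxide.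

So how high is the saddle point between these two sides? And once you have a number, what exactly is it a number of? One saddle point can carry several numbers, all correct. For this step, unless something else is named, an energy here is an electronic energy at ωB97M-V/def2-TZVP on geometries from B3LYP-D3(BJ)/def2-SVP in the gas phase, and a barrier is counted from the reactant at its lowest located minimum.

Start from the bare electronic energy, where this step has a barrier of 40.8 kcal/mol in electronic energy above the reactant at its lowest located minimum at ωB97M-V/def2-TZVP//B3LYP-D3(BJ)/def2-SVP in the gas phase. Now move along the kinds of energy. Zero-point energy is the vibrational energy that a molecule keeps even at absolute zero. With that term included, the step has a barrier of 38.7 kcal/mol in electronic energy with zero-point energy above the reactant at its lowest located minimum at ωB97M-V/def2-TZVP//B3LYP-D3(BJ)/def2-SVP in the gas phase. What about enthalpy? Here you find a barrier of 39.2 kcal/mol in enthalpy above the reactant at its lowest located minimum at ωB97M-V/def2-TZVP//B3LYP-D3(BJ)/def2-SVP in the gas phase. In free energy, the step shows a barrier of 37.1 kcal/mol in free energy (harmonic, 1 atm) above the reactant at its lowest located minimum at ωB97M-V/def2-TZVP//B3LYP-D3(BJ)/def2-SVP in the gas phase. And on the level that made the geometries, what does that same move do? Going from electronic energy to free energy (harmonic, 1 atm) at B3LYP-D3(BJ)/def2-SVP in the gas phase lowers the barrier, counted from the reactant at its lowest located minimum, by 3.7 kcal/mol. Treat the low modes after Grimme, and the step shows a barrier of 37.7 kcal/mol in free energy (low modes after Grimme, 1 atm) above the reactant at its lowest located minimum at ωB97M-V/def2-TZVP//B3LYP-D3(BJ)/def2-SVP in the gas phase. Now change the standard state. The harmonic treatment then gives a barrier of 37.1 kcal/mol in free energy (harmonic, 1 M) above the reactant at its lowest located minimum at ωB97M-V/def2-TZVP//B3LYP-D3(BJ)/def2-SVP in the gas phase. The treatment after Grimme gives a barrier of 37.7 kcal/mol in free energy (low modes after Grimme, 1 M) above the reactant at its lowest located minimum at ωB97M-V/def2-TZVP//B3LYP-D3(BJ)/def2-SVP in the gas phase.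

Next, hold the structures still and change only the method. Keeping the structures of the saddle point and of the minima on both sides as B3LYP-D3(BJ)/def2-SVP gave them, the barrier in electronic energy above the reactant at its lowest located minimum in the gas phase is 33.3 kcal/mol at B3LYP-D3(BJ)/def2-SVP, 37.5 kcal/mol at M06-2X/6-311+G(d,p), 40.8 kcal/mol at M06-2X/6-31G(d) and 40.8 kcal/mol at ωB97M-V/def2-TZVP. How far do the two other levels stand from the one that made the geometries? In electronic energy in the gas phase, the change from B3LYP-D3(BJ)/def2-SVP to M06-2X/6-311+G(d,p)//B3LYP-D3(BJ)/def2-SVP raises the barrier, counted from the reactant at its lowest located minimum, by 4.2 kcal/mol. In the same way, in electronic energy in the gas phase, the change from B3LYP-D3(BJ)/def2-SVP to M06-2X/6-31G(d)//B3LYP-D3(BJ)/def2-SVP raises the barrier, counted from the reactant at its lowest located minimum, by 7.5 kcal/mol.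

Where does the step lead? It has a reaction energy in electronic energy between the minima at the two ends of the path at ωB97M-V/def2-TZVP//B3LYP-D3(BJ)/def2-SVP in the gas phase that comes to 16.9 kcal/mol. It also has a reaction energy in electronic energy between the minima at the two ends of the path at B3LYP-D3(BJ)/def2-SVP in the gas phase that comes to 8.1 kcal/mol.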